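Notes to self, starting from the drawing. In `CC(=O)OC[C@H]1[C@H](C)[C@@H:7]2[CH:4]=[N:9][C@@:2]1(C)[N:1]=[N:6]2`, C2 carries a methyl group and C7 carries a hydrogen. The ring carbon next to C2 bears a methylene with an acetate ester on it, and the ring carbon next to C7 bears a methyl group. C2 and C7 are joined three ways: through N1 and N6, through N9 and C4, and through those two substituted carbons. N1 and N6 share a double bond, and so do C4 and N9.

The whole step as drawn is `CC(=O)OC[C@H]1[C@H](C)[C@@H:7]2[CH:4]=[N:9][C@@:2]1(C)[N:1]=[N:6]2>>CC(=O)OC[C@H]1[C@H](C)[CH:7]=[CH:4][N:9]=[C:2]1C.[N:6]#[N:1]`.

As drawn, from left to right, this step is a retro-Diels-Alder loss of dinitrogen from the bicyclic adduct of an azine and an alkene.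

Reading the two sides against each other: C2-N1 and N6-C7 break, and N1 and N6 leave as dinitrogen. C2-N9 rises to a double bond, C7-C4 rises to a double bond, and C4-N9 drops to a single bond.

From these structures one would expect the dinitrogen to leave in one concerted event. The forecaster reasoned that the bonds to go are weak carbon-nitrogen single bonds beside an azo unit, and that the forming azadiene and the growing triple bond should already help at the transition state. The forecaster concluded that these features should keep the barrier down. For the reaction energy, the forecaster reasoned that a nitrogen-nitrogen triple bond made from a double bond and two weak single bonds should take the step downhill even in electronic energy. It expected the opening of the bicycle to a conjugated azadiene to add to that gain.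

Time to place the climb. The level is ωB97M-V/def2-TZVP//B3LYP-D3(BJ)/def2-SVP in the gas phase and the energies are given in electronic energy, unless something else is named; a barrier is counted from the reactant at its lowest located minimum. Starting with the bare electronic energy, the calculation gives an 11.3 kcal/mol barrier in electronic energy above the reactant at its lowest located minimum at ωB97M-V/def2-TZVP//B3LYP-D3(BJ)/def2-SVP in the gas phase. The blind forecast of 24.0 kcal/mol for the barrier in electronic energy above the reactant at its lowest located minimum at ωB97M-V/def2-TZVP//B3LYP-D3(BJ)/def2-SVP in the gas phase lies 12.7 kcal/mol over the calculated value.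

Zero-point energy is the energy of vibration that a molecule keeps in its lowest vibrational state. Folding in that term, the climb comes out as a 9.3 kcal/mol barrier in electronic energy with zero-point energy above the reactant at its lowest located minimum at ωB97M-V/def2-TZVP//B3LYP-D3(BJ)/def2-SVP in the gas phase. With the thermal terms in, the step has a 9.7 kcal/mol barrier in enthalpy above the reactant at its lowest located minimum at ωB97M-V/def2-TZVP//B3LYP-D3(BJ)/def2-SVP in the gas phase. Moving on to free energy, the step shows an 8.0 kcal/mol barrier in free energy (harmonic, 1 atm) above the reactant at its lowest located minimum at ωB97M-V/def2-TZVP//B3LYP-D3(BJ)/def2-SVP in the gas phase. A different handling of the low modes yields an 8.6 kcal/mol barrier in free energy (low modes after Grimme, 1 atm) above the reactant at its lowest located minimum at ωB97M-V/def2-TZVP//B3LYP-D3(BJ)/def2-SVP in the gas phase. The standard state is the remaining thing to vary, and the harmonic treatment there has an 8.0 kcal/mol barrier in free energy (harmonic, 1 M) above the reactant at its lowest located minimum at ωB97M-V/def2-TZVP//B3LYP-D3(BJ)/def2-SVP in the gas phase. The Grimme treatment at that standard state has an 8.6 kcal/mol barrier in free energy (low modes after Grimme, 1 M) above the reactant at its lowest located minimum at ωB97M-V/def2-TZVP//B3LYP-D3(BJ)/def2-SVP in the gas phase.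

Now to where the step leads. The path shows a reaction energy of -32.0 kcal/mol in electronic energy between the minima at the two ends of the path at B3LYP-D3(BJ)/def2-SVP in the gas phase. The step has a reaction energy of -33.6 kcal/mol in electronic energy between the minima at the two ends of the path at ωB97M-V/def2-TZVP//B3LYP-D3(BJ)/def2-SVP in the gas phase. The calculation finds a reaction energy of -34.6 kcal/mol in electronic energy between the separate, relaxed molecules of the two sides at ωB97M-V/def2-TZVP//B3LYP-D3(BJ)/def2-SVP in the gas phase. The blind forecast of -48.0 kcal/mol for the reaction energy in electronic energy between the separate, relaxed molecules of the two sides at ωB97M-V/def2-TZVP//B3LYP-D3(BJ)/def2-SVP in the gas phase lies 13.4 kcal/mol under the calculated value.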